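The forecaster had the drawing to go on and the list of bonds that change; it had no energy, no length and no bond order from any calculation. The reaction as drawn is `C[C@H:7]1[N:4]=[N:2][CH2:6][CH:5]=[C:8]1C1OCCO1>>C/[CH:7]=[C:8](\C1OCCO1)[CH:5]=[CH2:6].[N:4]#[N:2]`. The step drawn here, read from left to right, is a retro-Diels-Alder loss of dinitrogen from a 3,6-dihydropyridazine to a diene.

The reactant is a six-membered ring of four carbons and two nitrogens. N2 and N4 are joined by a double bond, and so are C5 and C8. C7 stands between N4 and C8 and carries a methyl group. C6 is a plain methylene between N2 and C5. C8 carries a dioxolane ring. C7-N4 and C6-N2 break. N2 and N4 leave as dinitrogen, with N2-N4 rising to a triple bond, and the four ring carbons open into a diene: C7-C8 rises to a double bond, C5-C6 rises to a double bond, and C8-C5 drops to a single bond.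

The forecaster thought that ring azo compounds of this kind would lose dinitrogen under only mild heating. It reasoned that the azo nitrogens were already doubly bonded and that the product diene was conjugated. It expected a barrier that such heating could cross. Both breaking bonds should start near an ordinary single-bond length and stretch appreciably on the way up. The forecaster reasoned that the methyl group on C7 would let that carbon tolerate partial radical or cationic character, so C7-N4 should end up the longer of the two. The forecaster expected the dioxolane ring on C8 to add a slight push in the same direction. The stretching should be appreciable while the diene and dinitrogen would still be far from formed, so the forecaster judged the transition state to be central.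

Now to the structures as the calculation optimised them. The ring begins with C7-N4 measuring 1.52 Å at the reactant end of the path and C6-N2 measuring 1.50 Å. Next comes C7-N4 measuring 1.85 Å at the transition state. The forecast of 2.18 Å for C7-N4 was 0.33 Å too long. The methylene side has C6-N2 measuring 1.83 Å. The forecast of 2.05 Å for C6-N2 was 0.22 Å too long. Side by side, C7-N4 at the transition state, 1.85 Å, and C6-N2, 1.83 Å, are about the same.

Lengths give one view of the structure, and bonding gives another. The bond orders are of Wiberg's kind, in the IAO basis and the charges are IAO charges, at B3LYP-D3(BJ)/def2-SVP. The two breaking bonds carry C7-N4 with a bond order of 0.57 at the transition state and C6-N2 with a bond order of 0.59. The carbon skeleton shows C7-C8 with a bond order of 1.24, C5-C6 with a bond order of 1.29 and C8-C5 with a bond order of 1.54. Between the nitrogens stands N2-N4 with a bond order of 2.35. Along the path the bonds change in one stage, and along the path C7-N4 and C6-N2 change together. C7-N4 and C6-N2 are about equally far along at the transition state. C7-N4 stands at 39% of its change in bond order at the transition state, and C6-N2 stands at 38% of its change in bond order. The blind forecast that the transition state would be central does not hold: the transition state is early.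

That leaves the energy of the step. What follows is free energy (low modes after Grimme, 1 M) at ωB97M-V/def2-TZVP on geometries from B3LYP-D3(BJ)/def2-SVP in the gas phase wherever nothing else is named, with each barrier counted from the reactant at its lowest located minimum. Comparing the two sides of the drawn reaction, the calculation has a reaction energy in free energy (low modes after Grimme, 1 M) between the separate, relaxed molecules of the two sides at ωB97M-V/def2-TZVP//B3LYP-D3(BJ)/def2-SVP in the gas phase that comes to -45.0 kcal/mol. The surroundings come next, through continuum models. Going from the gas phase to the SMD (solvation model based on density) continuum model of toluene at B3LYP-D3(BJ)/def2-SVP, in electronic energy, raises the barrier, counted from the reactant at its lowest located minimum, by 1.4 kcal/mol. Going from the gas phase to the SMD (solvation model based on density) continuum model of acetonitrile at B3LYP-D3(BJ)/def2-SVP, in electronic energy, raises the barrier, counted from the reactant at its lowest located minimum, by 2.5 kcal/mol. The height of the climb itself is the last question. With the saddle point and the minima on both sides kept as optimised at B3LYP-D3(BJ)/def2-SVP, the barrier in free energy (low modes after Grimme, 1 M) above the reactant at its lowest located minimum in the gas phase comes to 7.1 kcal/mol at B3LYP-D3(BJ)/def2-SVP, 6.3 kcal/mol at B3LYP/6-31G(d), 9.3 kcal/mol at M06-2X/6-311+G(d,p), 9.9 kcal/mol at M06-2X/6-31G(d) and 10.4 kcal/mol at ωB97M-V/def2-TZVP. The blind forecast of 27.0 kcal/mol for the barrier in free energy (low modes after Grimme, 1 M) above the reactant at its lowest located minimum at ωB97M-V/def2-TZVP//B3LYP-D3(BJ)/def2-SVP in the gas phase was 16.6 kcal/mol too high.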